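`CCO[C:5](/[CH:8]=[N:4]/C)=[CH:2]/[O:3][SiH:9](C)C`

Silicon on O3 at the left, silicon on N4 at the right: `CCO[C:5](/[CH:8]=[N:4]/C)=[CH:2]/[O:3][SiH:9](C)C>>CCO/[C:5](=[CH:8]/[N:4](C)[SiH:9](C)C)[CH:2]=[O:3]`. The forecaster thought of the dimethylsilyl group moving along the carbon chain from one end to the other. The step drawn here, read from left to right, is a 1,5-shift of a silyl group from oxygen to nitrogen.

The atoms between the two ends are easy to read. O3 is joined to C2, C2 is double-bonded to C5, C5 is joined to C8, and C8 is double-bonded to N4, which also carries a methyl group. C5 bears an ethoxy group, and Si9 carries two methyl groups and a hydrogen. At silicon, N4-Si9 forms and O3-Si9 breaks. The chain answers by swapping its double bonds. C8-C5 rises to a double bond and C2-O3 rises to a double bond, so the right side has an aldehyde at C2. N4-C8 drops to a single bond, and C5-C2 drops to a single bond.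

The forecaster reasoned that silicon could expand its coordination and hold the leaving oxygen and the arriving nitrogen at once. It reasoned that the conjugated chain would pass electron density from the oxygen toward the nitrogen as the silicon moved. The forecaster judged that the two ends should lie fairly close in energy. It argued that the silicon-oxygen bond lost should be stronger than the silicon-nitrogen bond gained, and that a carbonyl group and the conjugation between the silylated nitrogen and the aldehyde should make up the difference. With neither side strongly favoured, the transition state should sit near the middle of the path. The forecaster thought that breaking the strong silicon-oxygen bond would cost energy, and that silicon would have to approach the nitrogen lone pair at an angle set by the chain. It reasoned that a concerted move and the small dimethylsilyl group should keep that cost in check. The forecaster expected N4-Si9 to be somewhat longer than O3-Si9 at the transition state, since nitrogen should be the larger and softer partner.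

The calculation locates a saddle point between the two ends, with a single imaginary frequency of 102i cm-1. What does it cost to get there? Energies are given in electronic energy at ωB97M-V/def2-TZVP//B3LYP-D3(BJ)/def2-SVP in the gas phase, unless something else is named, and a barrier is counted from the minimum at the reactant end of the path. Keeping the structures of the saddle point and of the minima on both sides as B3LYP-D3(BJ)/def2-SVP gave them, the barrier in electronic energy above the minimum at the reactant end of the path in the gas phase is 4.2 kcal/mol at B3LYP-D3(BJ)/def2-SVP, 5.8 kcal/mol at B3LYP/6-31G(d), 4.3 kcal/mol at B3LYP-D3(BJ)/6-31G(d), 4.9 kcal/mol at M06-2X/6-31G(d) and 5.3 kcal/mol at ωB97M-V/def2-TZVP. The blind forecast of 23.0 kcal/mol for the barrier in electronic energy above the minimum at the reactant end of the path at ωB97M-V/def2-TZVP//B3LYP-D3(BJ)/def2-SVP in the gas phase lies 17.7 kcal/mol over the calculated value.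

The surrounding medium is the next question. Going from the gas phase to the SMD (solvation model based on density) continuum model of acetonitrile at B3LYP-D3(BJ)/def2-SVP, in electronic energy, moves the barrier, counted from the reactant at its lowest located minimum, by 0.1 kcal/mol, which counts as about the same. Going from the gas phase to the SMD (solvation model based on density) continuum model of toluene at B3LYP-D3(BJ)/def2-SVP, in electronic energy, moves the barrier, counted from the reactant at its lowest located minimum, by 0.3 kcal/mol, which counts as about the same. And where do the two ends of the path lie against each other? Between them stands a reaction energy of 1.1 kcal/mol in electronic energy between the minima at the two ends of the path at ωB97M-V/def2-TZVP//B3LYP-D3(BJ)/def2-SVP in the gas phase.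

With the energies in hand, the geometry around silicon can be read one bond at a time. On the nitrogen side the structures give N4-Si9 at 1.82 Å at the product end of the path and N4-Si9 at 2.05 Å at the transition state. The forecast of 2.15 Å for N4-Si9 is 0.10 Å longer than the calculated value and counts as a hit. On the oxygen side the calculation has O3-Si9 at 1.71 Å at the reactant end of the path and O3-Si9 at 1.86 Å at the transition state. The forecast of 2.05 Å for O3-Si9 is 0.19 Å longer than the calculated value.

Distances alone leave a question open. By bond order is meant the Wiberg bond order in the IAO basis, by charge the IAO charge, at B3LYP-D3(BJ)/def2-SVP. At silicon the saddle point shows an N4-Si9 bond order of 0.48 at the transition state and an O3-Si9 bond order of 0.50. Along the carbon chain the same structure has a C8-C5 bond order of 1.23 and a C2-O3 bond order of 1.31. The chain's other two bonds stand at an N4-C8 bond order of 1.60 and a C5-C2 bond order of 1.45.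

The motion across the saddle point can be read as well. N4-Si9 makes up 64% of the stretching of the two forming and breaking bonds in the imaginary mode, and O3-Si9 makes up 36% of the stretching of the two forming and breaking bonds in the imaginary mode. Over the whole path, N4-Si9 has made 60% of its change in bond order at the transition state, and O3-Si9 has made 33% of its change in bond order. N4-Si9 is further along than O3-Si9 at the transition state, with a synchronicity of 0.71 at the transition state. The two forming and breaking bonds have made 47% of their change in bond order on average at the transition state. On the overall look of the saddle point, the blind forecast that the transition state would be central holds: the saddle point is central.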